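Trust nothing that is absent from the drawing, so begin there. The reaction as drawn is `CN(C)C(=O)[C@@]1(C)C[C@H:2]2[CH:4]=[CH:6][C@@H:5]1[N:9]=[N:3]2>>CN(C)C(=O)[C@@]1(C)C[CH:2]=[CH:4][CH:6]=[CH:5]1.[N:3]#[N:9]`. The reactant is a bicycle with two bridgehead carbons, C2 and C5. C2 carries N3 and is joined to C4; C5 carries N9 and is joined to C6. N3 and N9 are linked by a double bond, and C4 and C6 by another, so two unsaturated bridges span C2 and C5. The third bridge is made of two carbons: a methylene group on C2, and on C5 a quaternary carbon that bears a methyl group and the dimethylamide group. The two bridgeheads therefore differ: C2 has the methylene group as its neighbour, C5 the quaternary carbon.

As drawn, from left to right, this step is a retro-Diels-Alder loss of dinitrogen from the bicyclic adduct of an azine and an alkene.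

Read bond by bond, the drawing demands this: C2-N3 and N9-C5 break, C2-C4 and C5-C6 rise to double bonds, C4-C6 drops to a single bond, N3-N9 rises to a triple bond, and N3 and N9 leave as dinitrogen. The carbon ring left behind has six members and carries the methyl and dimethylamide groups on one carbon.

That is the drawing; the rest has to come from the calculation. Two conventions apply from here on. The level is B3LYP-D3(BJ)/def2-SVP in the gas phase and the energies are given in electronic energy, unless something else is named; a barrier is counted from the minimum at the reactant end of the path. Charges are IAO charges and bond orders are Wiberg bond orders in the IAO basis.

Where on the way does the transition state lie? The transition state comes at 24% of the stretch of the path in which the bonds change. And how stretched are C2-N3 and N9-C5 at that spot? At 24% of the stretch of the path in which the bonds change the electronic energy at B3LYP-D3(BJ)/def2-SVP in the gas phase is 6.6 kcal/mol above the minimum at the reactant end of the path, with C2-N3 at 1.81 Å (bond order 0.59), N9-C5 at 1.83 Å (0.59).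

How high is the barrier? The calculation gives a barrier in electronic energy above the minimum at the reactant end of the path at B3LYP-D3(BJ)/def2-SVP in the gas phase that comes to 6.6 kcal/mol. Beside it stands a barrier in electronic energy above the minimum at the reactant end of the path at ωB97M-V/def2-TZVP//B3LYP-D3(BJ)/def2-SVP in the gas phase that comes to 10.1 kcal/mol.

How far have the bond changes come at the transition state? Judged by how far the bond changes have come at the transition state, 36% on average (under 40% early, over 60% late), the transition state is early; the per cent of the stretch says where it lies on the way, which is another measure.

C2 and C5 carry different neighbours, and a sceptic asks about each bond separately. Of N9-C5 and C2-N3, which has come further at the transition state? At the transition state, N9-C5 and C2-N3 are about equally far along. And along the whole path, does one bond go ahead of the other? Along the path C2-N3 and N9-C5 change together.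

At what point in the stretch does C2-N3 reach the middle of its change? C2-N3 reaches half of its change at 33% of the stretch of the path in which the bonds change. And N9-C5? N9-C5 reaches half of its change at 33% of that stretch.

Further along the stretch, what has become of C2-N3 and N9-C5? At 98% of the stretch of the path in which the bonds change the electronic energy at B3LYP-D3(BJ)/def2-SVP in the gas phase is 24.4 kcal/mol below the minimum at the reactant end of the path, with C2-N3 at 2.59 Å (bond order 0.05), N9-C5 at 2.49 Å (0.05). The point at 98% of that stretch is not the path's end: its energy stands 13.8 kcal/mol above the minimum at the product end of the path. The calculation gives the step a reaction energy of -38.2 kcal/mol in electronic energy between the minima at the two ends of the path at B3LYP-D3(BJ)/def2-SVP in the gas phase.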